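`C[C:8]#[N+:5][S-:2].CO[C:4]1=[CH:9]CCCC1=O>>CO[C@:4]12C(=O)CCC[C@H:9]1[S:2][N:5]=[C:8]2C`

`FC(F)[C:8]#[N+:5][S-:2].CO[C:4]1=[CH:9]CCCC1=O>>CO[C@@:4]12C(=O)CCC[C@@H:9]1[S:2][N:5]=[C:8]2C(F)F`

Each of the two reactions drawn here, read from left to right, is a 1,3-dipolar cycloaddition of a nitrile sulfide to an alkene.

The single change between the two structures is the group on C8: the methyl member carries a methyl group there, the difluoromethyl member a difluoromethyl group, in which one carbon holds two fluorine atoms and one hydrogen. In both members this group belongs to the nitrile sulfide, an open chain of the three atoms C8, N5 and S2, with C8 triply bonded to N5, a formal positive charge on N5 and a formal negative charge on S2. The partner is the same molecule in both members: a six-membered ring ketone with one carbon-carbon double bond in the ring. That double bond is C4-C9; C4 is bonded to the ketone carbon and bears a methoxy group, and C9 bears one hydrogen. Two bonds form in each reaction, C8-C4 and S2-C9, and no bond is drawn as breaking. C4-C9 drops to a single bond, and C8-N5 is a triple bond in the reactant and a double bond in the product. The varied group sits directly on C8, an atom that gains a bond, and none of the group's own bonds changes. Each product is bicyclic: a new five-membered ring of one sulfur, one nitrogen and three carbon atoms shares an edge with the six-membered ring. In the new ring, S2 is bonded to N5 and C9, and C8 still bears the varied group. C4 and C9 are the shared atoms, each drawn with a defined configuration, and C4 still bears the methoxy group.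

All barriers here are electronic energies from one level, B3LYP-D3(BJ)/def2-SVP; at 1.0 kcal/mol or less a gap counts as too close to call; one set of geometries, from the gas phase, serves both media; either member's barrier starts from the separated molecules.

The methyl member comes to a barrier of 4.9 kcal/mol in the gas phase, the difluoromethyl member to one of 2.2 kcal/mol; between the two lies a gap of 2.7 kcal/mol, the difluoromethyl member being the lower.

In a conductor-like polarizable continuum model of toluene one finds a barrier of 8.0 kcal/mol for the methyl member and of 4.9 kcal/mol for the difluoromethyl member, a gap of 3.1 kcal/mol with the difluoromethyl member as the lower.

Set against the gas phase, the conductor-like model of toluene moves the methyl member's barrier by +3.1 kcal/mol and the difluoromethyl member's by +2.7 kcal/mol; taken as the difluoromethyl member's barrier less the methyl member's, the gap is -2.7 kcal/mol in the gas phase and -3.1 kcal/mol in the conductor-like model of toluene, a move of 0.4 kcal/mol.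

Taking the counted pairs of the class together, 522 pairs of 364 reactions, a single barrier moves by a median of 1.5 kcal/mol, the gap of a pair by a median of 0.3 kcal/mol, signs left aside; eight of ten gaps keep within 0.6 kcal/mol; counted over the 284 pairs whose gap is called in the gas phase: the same order in the conductor-like model of toluene in 258, the other order in none, too close to call in 26; this pair is one of those counted.

Should a further pair of this class come up, the gap in the gas phase carries over to the conductor-like model of toluene as it is, within 0.6 kcal/mol in eight cases of ten; a barrier by itself moves by 1.5 kcal/mol in the median, at least twice as far as a gap (0.3 kcal/mol); the 0.6 kcal/mol comes from the spread of the gaps' moves and holds nothing of the error of the continuum model.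

Worked on this pair: a move of 0.4 kcal/mol, within the 0.6 kcal/mol that eight of ten keep; and the order stands: the lower barrier is the difluoromethyl member's in the gas phase and in the conductor-like model of toluene.

How often such an estimate holds was counted on some computed cases of the class; for further cases it may hold less often.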